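The question is which bonds change in the step `[H]/N=[C:7](\[C:3](C)=[CH:6]/N)[CH2:9]C>>C[C:3](=[C:7]=N)[CH:6](N)[CH2:9]C` and what barrier the calculation gives it. The bonds that change in this step: a carbon-carbon bond forms, a carbon-carbon bond breaks, a carbon-carbon single bond becomes a double bond and a carbon-carbon double bond becomes a single bond; the members of its class, steps that start from one molecule, drawn from two public data sets and recomputed here, share this pattern. The class takes in which changing bonds share an atom and leaves out all else in a structure; in size the members go up to 10 non-hydrogen atoms. C7 carries a nitrogen, itself bearing one hydrogen, through a double bond, and the ethyl group through that group's methylene carbon C9. C9 bears two hydrogens and a methyl group. C7 is joined to C3 by a single bond as drawn. C3 carries a methyl group and has a double bond to C6. C6 bears one hydrogen and an amino group. The reactant is an open chain with the imine nitrogen at one end and the amino group at the other. The C9-C7 bond breaks and the C9-C6 bond forms. C7-C3 rises to a double bond, and C3-C6 drops to a single bond. At the saddle point the reacting atoms C9, C7, C3 and C6 form a ring of four atoms. What is new in the product, a ketenimine, is that C7 bears double bonds to both C3 and the nitrogen, and that C6 is a saturated carbon bearing its hydrogen, the amino group, C3 and C9. In this class one molecule passes through the saddle point; level, geometries and harmonic frequencies: B3LYP-D3(BJ)/def2-SVP; an ideal gas, 298.15 K, 1 atm; barriers count from the minimum at the reactant end of the path. Zero-point energy, thermal enthalpy and entropy all change on the way up; the first two changes, and minus the temperature times the third, make the electronic barrier a free energy of activation. In free energy the barrier of this step reads 86.4 kcal/mol, in electronic energy 91.1 kcal/mol: they differ by the correction, -4.7 kcal/mol. One molecule keeps its translation and nearly all its rotation: the entropy term alone comes to -0.8 kcal/mol. The class is counted over 812 steps: their median correction is -2.1 kcal/mol, and four in five of them fall between -3.8 kcal/mol and -0.1 kcal/mol; the step told here lies under that range. On a further step of the class take 2.1 kcal/mol off the electronic barrier and keep a margin of 2.0 kcal/mol: that held in at least four of five counted steps. Applied here the rule yields 89.0 kcal/mol, the calculation 86.4 kcal/mol; that leaves 2.6 kcal/mol, which is outside the margin.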